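`CO[c:2]1o[cH:4][cH:3][cH:1]1.c1csc([CH:8]=[O:7])c1>>CO[C@:2]12O[C@H:4]([CH:3]=[CH:1]1)[C@@H:8](c1cccs1)[O:7]2`

`Cl[c:2]1o[cH:4][cH:3][cH:1]1.c1csc([CH:8]=[O:7])c1>>Cl[C@:2]12O[C@H:4]([CH:3]=[CH:1]1)[C@@H:8](c1cccs1)[O:7]2`

Read from left to right, both reactions drawn here are of one class: each is a hetero-Diels-Alder reaction of a diene with a heterodienophile.

The single change between the two structures is the group on C2 of the furan: the methoxy member carries a methoxy group there, and the chloro member carries a chlorine atom. Everything else in the drawings is shared. Each furan is a five-membered ring with its oxygen between C2 and C4, and C1 and C3 complete the ring. The partner in both members is an aldehyde on a thiophene ring, with C8 as the aldehyde carbon and O7 as its oxygen.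

Two new bonds form in each member: C4-C8 joins a furan carbon to the aldehyde carbon, and C2-O7 joins the substituted furan carbon to the aldehyde oxygen. C8-O7 drops to a single bond, as do C4-C3 and C1-C2, while C3-C1 rises to a double bond. The changed group therefore sits directly on a reacting atom, one that gains a bond, and it stays there in the product. Each product is a bridged bicycle with C2 and C4 at the bridgeheads, linked by the furan oxygen, by the C1 and C3 alkene, and by the O7 and C8 pair. The thiophene ring stays on C8.

Electronic energy and the gas phase hold for every barrier here; which barrier is the lower is said only for gaps over 1.0 kcal/mol; the geometries come from B3LYP-D3(BJ)/def2-SVP for both levels; either member's barrier starts from the separated molecules.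

The barriers at B3LYP/def2-SVP are 24.8 kcal/mol for the methoxy member and 33.5 kcal/mol for the chloro member; between the two lies a gap of 8.7 kcal/mol, the methoxy member being the lower.

At B3LYP-D3(BJ)/def2-SVP the barrier is 16.5 kcal/mol for the methoxy member and 26.0 kcal/mol for the chloro member: the methoxy member has the lower one, by 9.5 kcal/mol.

The barriers move by -8.3 kcal/mol for the methoxy member and by -7.5 kcal/mol for the chloro member between B3LYP/def2-SVP and B3LYP-D3(BJ)/def2-SVP; the gap between the two, counted as the chloro member's barrier less the methoxy member's, changes from +8.7 kcal/mol to +9.5 kcal/mol, by 0.8 kcal/mol.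

Across 509 counted pairs of 516 reactions in this class, 7.2 kcal/mol is the median size of a barrier's move and 0.3 kcal/mol that of a gap's; eight of ten gaps move by 0.8 kcal/mol or less; the order that is called at B3LYP/def2-SVP, in 349 pairs, stands at B3LYP-D3(BJ)/def2-SVP in 322, is turned round in 2 and is too close to call in 25; the count holds this pair too.

When a further pair of the class is taken up, carry the gap over from B3LYP/def2-SVP to B3LYP-D3(BJ)/def2-SVP unchanged and allow 0.8 kcal/mol, which covers eight cases of ten; a single barrier is another matter: its median move, 7.2 kcal/mol, is at least twice the gap's, 0.3 kcal/mol; these numbers are on the change of level alone, not on how true either level is.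

This pair's gap moves by 0.8 kcal/mol, within the 0.8 kcal/mol that eight of ten keep; the pair's order holds: the methoxy member has the lower barrier at B3LYP/def2-SVP and at B3LYP-D3(BJ)/def2-SVP.

How often such an estimate holds was counted on some computed cases of the class; for further cases it may hold less often.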